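I start from the drawing and nothing else. I write the step down: `COc1cccc([C:1]#[N+:2][N-:5]/[CH:9]=[CH:6]/C)c1>>COc1cccc([C:1]2=[N:2][N:5]=[CH:9][C@@H:6]2C)c1`. C1 carries an aryl ring with a methoxy group in the meta position. C1 is bonded to N2, which has a formal plus charge. N2 is bonded to N5, which has a formal minus charge. N5 is bonded to C9, and C9 bears one hydrogen. C9 is double-bonded to C6. C6 carries a methyl group and one hydrogen.

Now the right-hand side. The new bond is C1-C6. C9-C6 drops to a single bond. N5-C9 rises to a double bond. C1-N2 is drawn triple on the left and double on the right. The product holds a five-membered ring, and both formal charges are gone.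

As drawn, from left to right, this step is a 1,5-electrocyclisation of an N-vinyl nitrile imine.

Three questions stay open. How high is the barrier? Is it one number, or does it shift with the level of theory? Where does the path end relative to the reactant?

I fix my terms now: here the level is ωB97M-V/def2-TZVP//B3LYP-D3(BJ)/def2-SVP in the gas phase, energies are told in electronic energy and a barrier is measured from the reactant at its lowest located minimum, save where something else is named. The calculation gives a barrier of 13.3 kcal/mol in electronic energy above the reactant at its lowest located minimum at ωB97M-V/def2-TZVP//B3LYP-D3(BJ)/def2-SVP in the gas phase. That is my reference number.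

Next I keep the geometries and change only the level. Side by side, on the geometries optimised at B3LYP-D3(BJ)/def2-SVP, the saddle point's and those of the minima on both sides, the barrier in electronic energy above the reactant at its lowest located minimum in the gas phase comes to 17.6 kcal/mol at B3LYP-D3(BJ)/def2-SVP, 16.3 kcal/mol at B3LYP-D3(BJ)/def2-TZVP, 18.7 kcal/mol at M06-2X/def2-TZVP, 14.8 kcal/mol at ωB97X-D/6-311+G(d,p) and 13.3 kcal/mol at ωB97M-V/def2-TZVP. I take the level of the geometries as my baseline and go through the pairs one at a time. In the first pair, from B3LYP-D3(BJ)/def2-SVP to B3LYP-D3(BJ)/def2-TZVP//B3LYP-D3(BJ)/def2-SVP the barrier, counted from the reactant at its lowest located minimum, falls by 1.3 kcal/mol; both barriers are in electronic energy in the gas phase. Next in line, from B3LYP-D3(BJ)/def2-SVP to M06-2X/def2-TZVP//B3LYP-D3(BJ)/def2-SVP the barrier, counted from the reactant at its lowest located minimum, rises by 1.1 kcal/mol; both barriers are in electronic energy in the gas phase. The third pair completes the set: from B3LYP-D3(BJ)/def2-SVP to ωB97X-D/6-311+G(d,p)//B3LYP-D3(BJ)/def2-SVP the barrier, counted from the reactant at its lowest located minimum, falls by 2.8 kcal/mol; both barriers are in electronic energy in the gas phase. I rank none of these.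

That leaves the end of the path. The step ends with a reaction energy that comes to -36.4 kcal/mol in electronic energy between the minima at the two ends of the path at B3LYP-D3(BJ)/def2-SVP in the gas phase. My reference level gives a reaction energy that comes to -49.1 kcal/mol in electronic energy between the minima at the two ends of the path at ωB97M-V/def2-TZVP//B3LYP-D3(BJ)/def2-SVP in the gas phase.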